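`C[C:8]#[N+:5][O-:1].COC(=O)[C:3](SC)=[CH2:7]`

Two bonds have to be made: C8-C3 forms and O1-C7 forms. Nothing is cut outright. The starting molecules are `C[C:8]#[N+:5][O-:1]`, a methyl-bearing carbon C8 triply bonded to a positive nitrogen N5 that carries the negative oxygen O1, and `COC(=O)[C:3](SC)=[CH2:7]`, an alkene whose carbon C3 holds both a methylthio group and a methyl ester group, while C7 is a plain methylene end. The product is `COC(=O)[C@:3]1(SC)[C:8](C)=[N:5][O:1][CH2:7]1`, a ring of five atoms in which C3 is bonded to four non-hydrogen neighbours. Within that ring, C8-N5 drops to a double bond, and C3-C7 drops to a single bond. The full reaction is `C[C:8]#[N+:5][O-:1].COC(=O)[C:3](SC)=[CH2:7]>>COC(=O)[C@:3]1(SC)[C:8](C)=[N:5][O:1][CH2:7]1`.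

What has to be known before anything can be said about this step? How far apart do the atoms of each new bond stand where the bond changes set in, and what has the energy reached there? Where on the path does the transition state lie? How high is the barrier? Do the two new bonds change one by one, or as a pair? And where do lengths and energy stand at the end of the stretch?

Two conventions are needed for the answers. On energies: unless something else is named, an energy here is an electronic energy at B3LYP-D3(BJ)/def2-SVP in the gas phase, and a barrier is counted from the complex of the two partners. On the bonds: bond orders are Wiberg bond orders in the IAO basis.

Begin at the reactant end, with the two gaps that the ring must close, from C8 across to C3 and from O1 across to C7. In the calculation, 3% into the stretch of the path in which the bonds change, the electronic energy at B3LYP-D3(BJ)/def2-SVP in the gas phase stands at 6.9 kcal/mol above the complex of the two partners; C8-C3 is 2.67 Å long (bond order 0.04), O1-C7 is 2.43 Å long (0.09).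

The next thing to ask is where the top of the profile lies. According to the computed path, the transition state comes at 42% of the stretch of the path in which the bonds change. At that place the reacting atoms form a ring of five atoms, with the ester carbonyl group s-trans to the reacting C3-C7 double bond. How is that position to be rated? Here judged by how far the bond changes have come, the transition state is early.

A position says nothing yet about a height. For the climb, the calculation finds a barrier in electronic energy above the complex of the two partners at B3LYP-D3(BJ)/def2-SVP in the gas phase that comes to 15.3 kcal/mol. A sceptic asks at once whether a second treatment of the same geometry moves that figure, and the single-point energy yields a barrier in electronic energy above the complex of the two partners at ωB97M-V/def2-TZVP//B3LYP-D3(BJ)/def2-SVP in the gas phase that comes to 16.8 kcal/mol.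

Now the sequence. One new bond joins two carbon atoms and the other joins oxygen to carbon, so the drawing alone leaves the matter open. Is there a pause somewhere between them? On this, the path has a single stage. As for the pair of bonds, along the path O1-C7 and C8-C3 change together.

What remains is the product end. There the things to look at are the same two distances, now ring bonds, and the energy relative to the starting complex: 100% into the stretch of the path in which the bonds change, the electronic energy at B3LYP-D3(BJ)/def2-SVP in the gas phase stands at 21.8 kcal/mol below the complex of the two partners; C8-C3 is 1.62 Å long (bond order 0.90), O1-C7 is 1.51 Å long (0.89).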